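The reactant `C[S@:8](=[O:7])[C:6]1(CC#N)CCCCC[CH2:5]1` is built on a seven-membered carbon ring. One ring carbon, C6, bears a cyanomethyl group and a sulfur atom, S8; that sulfur also holds a methyl group and the oxygen O7. The ring neighbour of C6 is C5, a methylene carbon, and one of its two hydrogens is called H5 here. With labels on the reacting atoms, the step is written `C[S@:8](=[O:7])[C:6]1(CC#N)CCCCC[CH2:5]1>>C[S:8][OH:7].N#CC[C:6]1=[CH:5]CCCCC1`. The step drawn here, read from left to right, is a sulfoxide syn elimination. H5 moves from C5 to O7, and S8 parts from the ring, taking its methyl group and O7 with it. The H5-O7 bond forms, while the H5-C5 and C6-S8 bonds break. C5-C6 rises to a double bond, and S8-O7 drops to a single bond. The products are `N#CC[C:6]1=[CH:5]CCCCC1`, which keeps the cyanomethyl group on C6, and `CSO`.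

How high is the barrier for this change, and what reaction energy separates the two sides? Which way does each number shift with another basis set, and which way with another functional? The level is B3LYP-D3(BJ)/def2-SVP in the gas phase, the energies are given in electronic energy and a barrier is counted from the reactant at its lowest located minimum, unless something else is named. The saddle point and the minima on both sides were optimised at B3LYP-D3(BJ)/def2-SVP, and every other level here is a single point on those structures. For the geometry's own level, the calculation gives a barrier of 19.9 kcal/mol at B3LYP-D3(BJ)/def2-SVP in the gas phase, in electronic energy, above the reactant at its lowest located minimum. The two sides of the step are separated by a 9.4 kcal/mol reaction energy at B3LYP-D3(BJ)/def2-SVP in the gas phase, in electronic energy, between the separate, relaxed molecules of the two sides.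

A change of basis set comes first. The saddle point then stands at a barrier of 22.8 kcal/mol at B3LYP-D3(BJ)/6-31G(d)//B3LYP-D3(BJ)/def2-SVP in the gas phase, in electronic energy, above the reactant at its lowest located minimum. For the two sides, these single points yield a 12.1 kcal/mol reaction energy at B3LYP-D3(BJ)/6-31G(d)//B3LYP-D3(BJ)/def2-SVP in the gas phase, in electronic energy, between the separate, relaxed molecules of the two sides. Going from B3LYP-D3(BJ)/def2-SVP to B3LYP-D3(BJ)/6-31G(d)//B3LYP-D3(BJ)/def2-SVP, in electronic energy in the gas phase, raises the barrier, counted from the reactant at its lowest located minimum, by 2.9 kcal/mol.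

A change of functional comes next, with the basis set kept. Its result for the saddle point is a barrier of 24.9 kcal/mol at ωB97X-D/def2-SVP//B3LYP-D3(BJ)/def2-SVP in the gas phase, in electronic energy, above the reactant at its lowest located minimum. The two sides now come out with an 8.7 kcal/mol reaction energy at ωB97X-D/def2-SVP//B3LYP-D3(BJ)/def2-SVP in the gas phase, in electronic energy, between the separate, relaxed molecules of the two sides. Going from B3LYP-D3(BJ)/def2-SVP to ωB97X-D/def2-SVP//B3LYP-D3(BJ)/def2-SVP, in electronic energy in the gas phase, raises the barrier, counted from the reactant at its lowest located minimum, by 5.0 kcal/mol.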